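`COC(=O)C[C@@:5]1([Br:2])[N:3]=[N:4]1`

This case turns on a single carbon atom. The reactant contains a ring of three atoms, one carbon and two nitrogens, and the two nitrogens are joined by a double bond as drawn. The ring carbon is C5, and it carries a bond to N3, a bond to N4, a bond to the bromine atom Br2 and a bond to a methylene group. That methylene group stands between C5 and the ester group, whose carbonyl carbon bears a methoxy group. N3 and N4 carry no further substituents, and no formal charge appears anywhere in the drawing. The step as drawn is `COC(=O)C[C@@:5]1([Br:2])[N:3]=[N:4]1>>COC(=O)C[C:5][Br:2].[N:3]#[N:4]`.

As drawn, from left to right, this step is a loss of dinitrogen from a diazirine to a carbene.

Two bonds break in this drawing, C5-N3 and C5-N4, and both belong to the ring. On the right of the arrow N3 and N4 stand apart as a molecule of their own, joined by a triple bond, while C5 keeps Br2 and the methylene group, and the chain with the ester group is drawn as it was. What the drawing leaves open is where the transition state lies on the path and what height it reaches.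

For everything computed from here on, the level is B3LYP-D3(BJ)/def2-SVP in the gas phase and the energies are given in electronic energy, unless something else is named; a barrier is counted from the minimum at the reactant end of the path. Bond orders are Wiberg bond orders in the IAO basis and charges are IAO charges.

The atoms to watch along the path are C5, N3 and N4. 24% into the stretch of the path in which the bonds change, the electronic energy at B3LYP-D3(BJ)/def2-SVP in the gas phase stands at 31.4 kcal/mol above the minimum at the reactant end of the path; C5-N3 is 1.65 Å long (bond order 0.79), C5-N4 is 1.91 Å long (0.67).

Where does the transition state lie? The transition state comes at 37% of the stretch of the path in which the bonds change.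

How high does it stand? The climb comes out as a 34.1 kcal/mol barrier in electronic energy above the minimum at the reactant end of the path at B3LYP-D3(BJ)/def2-SVP in the gas phase. Beside it stands a 35.1 kcal/mol barrier in electronic energy above the minimum at the reactant end of the path at ωB97M-V/def2-TZVP//B3LYP-D3(BJ)/def2-SVP in the gas phase. The path has a single stage.

Is the transition state early, central or late by the bond orders of C5-N3 and C5-N4? At the transition state the two breaking bonds stand, on average, at 42% of their change in bond order; under 40% counts as early and over 60% as late, so it is central; the per cent of the stretch measures something else, the place on the way.

The atoms to look at next are again C5, N3 and N4. 96% into the stretch of the path in which the bonds change, the electronic energy at B3LYP-D3(BJ)/def2-SVP in the gas phase stands at 18.6 kcal/mol above the minimum at the reactant end of the path; C5-N3 is 2.49 Å long (bond order 0.07), C5-N4 is 2.75 Å long (0.05).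

At 96% of that stretch the path is not yet at its end: the energy there lies 6.7 kcal/mol above the minimum at the product end of the path. The calculation gives an 11.9 kcal/mol reaction energy in electronic energy between the minima at the two ends of the path at B3LYP-D3(BJ)/def2-SVP in the gas phase.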